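I start with what is drawn before anything changes: `[H]/[C-:9]=[C:5]1\C[NH:6][C:4](=[NH2+])[C@@:8]1(C)N`. It is a five-membered ring. Going round, I meet C5, a methylene carbon, N6, C4 and C8. C5 carries a double bond out of the ring to C9, and C9 holds one hydrogen and a formal negative charge. C4 is double-bonded to an exocyclic nitrogen with two hydrogens and a formal positive charge. C8 is the quaternary ring carbon, with a methyl group and an amino group on it.

Now the other side: `C/[C:8](N)=[C:4](/N)[NH:6]C[C:5]#[CH:9]`. The ring is gone. I commit to the one bond that must go: C8-C5 breaks. That opens the ring into a chain. C5-C9 is drawn double on the left and triple on the right, with C9 as the terminal carbon of an alkyne. C4-C8 rises to a double bond, and both of its carbons now carry amino groups. The formal charges of the left side have disappeared from the drawing. N6 still links C4 to the methylene carbon next to C5.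

So much for the drawing. What do the atoms themselves bear at the two ends of the path and at the transition state?

In e, and in the order reactant end of the path, transition state, product end, the labelled atoms bear these IAO charges, at B3LYP-D3(BJ)/def2-SVP: C9 -0.54, -0.42, -0.24; C5 -0.13, -0.07, -0.05; C8 0.11, 0.04, -0.01; C4 0.31, 0.26, 0.19; N6 -0.27, -0.32, -0.38.

Which labelled atom has changed by the greatest amount on the way up? The calculation finds that among the labelled atoms C9 has become more positive by 0.12 e on the way to the transition state, more than any other. C9 is the carbon drawn with the formal negative charge, the outer end of the exocyclic double bond, with C5 as its only carbon neighbour. How far along is the redistribution as a whole at the saddle point? Here about half of the shift in charge on the labelled atoms is done by the transition state.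

Next I turn to the bonds. Besides the bond from C4 to its exocyclic nitrogen, which drops from double to single, four of them are in play: the ring bond that opens, the bond from C5 to the carbanion carbon, the bond between C4 and the quaternary carbon, and the bond from the ring nitrogen to C4. Where does each one stand at the three places?

In the order reactant end of the path, transition state, product end, the bonds that change have these Wiberg orders (IAO basis, at B3LYP-D3(BJ)/def2-SVP): C8-C5 0.89, 0.44, 0.00; C5-C9 1.98, 2.42, 2.88; C4-C8 0.95, 1.21, 1.67; N6-C4 1.41, 1.23, 1.05.

One question is left: how high is the climb to this ring opening? The computed path has a 14.0 kcal/mol barrier in electronic energy above the minimum at the reactant end of the path at ωB97M-V/def2-TZVP//B3LYP-D3(BJ)/def2-SVP in the gas phase.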